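Three bonds have to be made or broken in `CC(C)C[CH2:7][C:1](=O)[CH:4]=[N+:2]=[N-:9]>>CC(C)C[CH2:7][CH:4]=[C:1]=O.[N:2]#[N:9]`: C7-C4 forms, C7-C1 breaks and C4-N2 breaks. Two further bonds stay in place and change their order as drawn: C1-C4 rises to a double bond, and N2-N9, drawn as a double bond in the reactant, appears as the triple bond of `[N:2]#[N:9]`. The reactant `CC(C)C[CH2:7][C:1](=O)[CH:4]=[N+:2]=[N-:9]` is a diazo ketone. C1 is its carbonyl carbon, with the oxygen, C7 and C4 as neighbours. C7 is the methylene end of a branched chain of five carbons. C4 carries one hydrogen and the diazo group, in which N2 bears the formal positive charge and N9 the formal negative charge. The product `CC(C)C[CH2:7][CH:4]=[C:1]=O` is a ketene. Counting neighbours at each carbon gives the change in plain terms. C4 starts with C1, a hydrogen and N2, and it ends with C1, the same hydrogen and C7. C1 starts with three neighbours and ends with two, the oxygen and C4. The chain has therefore shifted by one carbon atom: C7 leaves the carbonyl carbon and arrives at the neighbouring carbon, the one that gives up its nitrogen. Beyond C7 the chain keeps all its bonds. Neither product bears a formal charge as drawn. All of this is drawn as one step, so the question for this step is the height of the saddle point that joins the two sides.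

No structure was relaxed in a solvent: each number there rests on single points at the gas-phase geometries and is set against the gas phase; energies are electronic, at B3LYP-D3(BJ)/def2-SVP, the barrier counted from the minimum at the reactant end of the path; 0.5 kcal/mol or less counts as about the same. The calculation gives this step a barrier of 43.1 kcal/mol in the gas phase. In acetonitrile the conductor-like model lowers the barrier by 0.4 kcal/mol and SMD lowers it by 0.1 kcal/mol: both count as about the same as in the gas phase. In toluene the conductor-like model lowers the barrier by 0.2 kcal/mol and SMD raises it by 0.6 kcal/mol: the first counts as about the same as in the gas phase. Acetonitrile and toluene leave the barrier about where the other does, 0.2 kcal/mol apart, both in the conductor-like model. The charges are IAO charges. The labelled atoms are the carbonyl carbon C1, the diazo carbon C4, the methylene carbon C7 and the two nitrogens N2 and N9; at them C7-C4 forms, C7-C1 and C4-N2 break, C1-C4 rises to a double bond, and N2-N9 ends as the triple bond of the departing nitrogen molecule. At the transition state the labelled atoms bear 0.37 e less charge, signs aside, than at the reactant end of the path. Of every 100 steps computed alike whose labelled atoms bear over 0.10 e less charge, signs aside, at the transition state, acetonitrile in the conductor-like model lowers the barrier in 31, leaves it about the same in 36 and raises it in 33: this step is one of the 36 with about the same barrier; in SMD acetonitrile leaves this step's barrier about the same. On the same geometries the more reliable ωB97M-V/def2-TZVP gives this step a gas-phase barrier of 34.2 kcal/mol.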